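At the reacting end of the alkyne `O=[N+]([O-])c1cccc(C[C:4]#[CH:7])c1`, C7 carries one hydrogen, and C4, next to it, carries a methylene group. That methylene carbon links the triple bond to a benzene ring, and the ring bears a nitro group, with a formal plus charge on nitrogen and a formal minus charge on one oxygen, meta to the methylene carbon. The partner `Cl[B:1](Cl)[Cl:8]` is boron trichloride: B1 carries three chlorine atoms, and the label Cl8 marks one of them. The right-hand side holds one molecule, `O=[N+]([O-])c1cccc(C/[C:4](=[CH:7]/[B:1](Cl)Cl)[Cl:8])c1`.

The step drawn here, read from left to right, is a haloboration of an alkyne, boron and the halogen adding to one side over four centres.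

Two bonds are new on the product side: C7-B1, which joins the hydrogen-bearing carbon to boron, and C4-Cl8, which joins the carbon next to the methylene group to chlorine. One bond is gone, B1-Cl8, as Cl8 passes from boron to C4. The link between C7 and C4 is drawn triple on the left and double on the right. In the product, C7 carries hydrogen and B1, while C4 carries Cl8 and the methylene carbon. The three partners of B1 are now C7 and two chlorine atoms. Across the double bond, as drawn, B1 and Cl8 stand on the same side, and the methylene carbon stands opposite B1.

The geometries come from B3LYP-D3(BJ)/def2-SVP and stay the same at both levels; the comparison is of electronic energies in the gas phase; each reaction energy is taken between the separate, relaxed molecules of the two sides. The reaction energy of this step is -18.1 kcal/mol at M06-2X/def2-TZVP, -19.7 kcal/mol at ωB97M-V/def2-TZVP; the shift is -1.6 kcal/mol. Over 87 counted steps of this class, the shift has its median at -1.3 kcal/mol; -1.8 kcal/mol to -0.6 kcal/mol holds eight of ten; this step is among those counted and lies inside that span. Given a further step of the class, take 1.3 kcal/mol off its reaction energy at M06-2X/def2-TZVP to estimate the one at ωB97M-V/def2-TZVP, usually to within 0.7 kcal/mol, as far as that span reaches from the median; that margin is on the change of level alone; a margin of more than half the median (0.7 kcal/mol on 1.3 kcal/mol) leaves the sign of the shift settled in eight cases of ten and its size open between -1.8 kcal/mol and -0.6 kcal/mol: what carries over is which way, not how far. Worked on this step, -18.1 kcal/mol less 1.3 kcal/mol makes -19.4 kcal/mol; the value computed at ωB97M-V/def2-TZVP is -19.7 kcal/mol, 0.3 kcal/mol away, inside the margin; taken over unchanged, the value at M06-2X/def2-TZVP would lie 1.6 kcal/mol from the one at ωB97M-V/def2-TZVP.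

How often such an estimate holds was counted on some computed cases of the class; for further cases it may hold less often.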